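`C[N+:8](=[CH2:1])[N-:9]C(=O)C(F)(F)F.CS(=O)(=O)/[CH:7]=[CH:3]/C`

Two pairs of atoms carry the change, C1 with C7 and N9 with C3, in the reaction as drawn: `C[N+:8](=[CH2:1])[N-:9]C(=O)C(F)(F)F.CS(=O)(=O)/[CH:7]=[CH:3]/C>>CS(=O)(=O)[C@H:7]1[CH2:1][N:8](C)[N:9](C(=O)C(F)(F)F)[C@@H:3]1C`. The step drawn here, read from left to right, is a 1,3-dipolar cycloaddition of an azomethine imine to an alkene.

The left side holds two separate molecules. The azomethine imine `C[N+:8](=[CH2:1])[N-:9]C(=O)C(F)(F)F` is an open chain of three atoms: C1 is a methylene end, double-bonded to N8, and N8 is singly bonded to N9. N8 bears a formal positive charge and a methyl group; N9 bears a formal negative charge and a trifluoroacetyl group. The alkene `CS(=O)(=O)/[CH:7]=[CH:3]/C` has its double bond between C7 and C3, with the methylsulfonyl group and the methyl group drawn trans across it. C7 carries a hydrogen and the methylsulfonyl group; C3 carries a hydrogen and the methyl group. C1 and N9 are the two ends of the chain, and C7 and C3 are the two ends of the double bond.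

The right side holds one molecule, `CS(=O)(=O)[C@H:7]1[CH2:1][N:8](C)[N:9](C(=O)C(F)(F)F)[C@@H:3]1C`. It contains a saturated five-membered ring of three carbons and two nitrogens. C1-C7 forms, joining the methylene end to the sulfonyl-bearing carbon. N9-C3 forms, joining the acylated nitrogen to the methyl-bearing carbon. No bond breaks outright: C1-N8 drops to a single bond, and C7-C3 drops to a single bond. The ring runs through C1, N8, N9, C3 and C7 in that order. N8 and N9 carry no formal charge on this side. C7 and C3 are stereocentres in the product, each with its configuration drawn.

The comparison is of electronic energies in the gas phase; a reaction energy is the difference between the separate, relaxed molecules of the two sides; only the level of the energy changes: the geometries are those of B3LYP-D3(BJ)/def2-SVP. At B3LYP-D3(BJ)/def2-SVP this step's reaction energy is -47.2 kcal/mol; at B3LYP-D3(BJ)/def2-TZVP it is -34.5 kcal/mol: a shift of +12.7 kcal/mol. For this class (238 counted steps), the median shift is +8.8 kcal/mol and eight of ten fall between +8.0 kcal/mol and +10.1 kcal/mol; this step, one of those counted, lies over that span. As to a further step of the class, add 8.8 kcal/mol to its reaction energy at B3LYP-D3(BJ)/def2-SVP to estimate the one at B3LYP-D3(BJ)/def2-TZVP, give or take 1.3 kcal/mol, that span's farthest reach from its median; such a margin covers the move from one level to the other and says nothing of the error left at the second. For this step the rule yields -47.2 kcal/mol plus 8.8 kcal/mol, that is -38.4 kcal/mol, where B3LYP-D3(BJ)/def2-TZVP gives -34.5 kcal/mol, a gap of 3.9 kcal/mol, outside the margin.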